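`CC(C)C[C:3]1=[CH:8][C@@H:5](C)[C:9](=[O:6])[CH2:4]1`

The carbonyl carbon C9, double-bonded to O6, has two ring neighbours. On one side stands C5, which carries a methyl group and one hydrogen and is drawn as a stereocentre. On the other side stands C4, a methylene carbon. Beside C5 lies C8, which carries one hydrogen and is double-bonded to C3. C3 carries the isobutyl group and is also bonded to C4. The reaction as drawn is `CC(C)C[C:3]1=[CH:8][C@@H:5](C)[C:9](=[O:6])[CH2:4]1>>CC(C)C[C:3](/[CH:8]=[CH:5]/C)=[CH2:4].[C-:9]#[O+:6]`.

As drawn, from left to right, this step is a cheletropic loss of carbon monoxide from a cyclic ketone to a diene.

What is the reactant? It is a ketone with a five-membered ring of C3, C8, C5, C9 and C4. The one carbon-carbon double bond of the ring joins C3 and C8, and neither of these two atoms is bonded to C9.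

Which bonds does C9 lose? C5-C9 breaks and C4-C9 breaks in the same step. The ring opens at C9 on both sides, and C9 departs with O6 as carbon monoxide. C9-O6 is drawn double in the ketone and triple in carbon monoxide, where C9 bears a formal negative charge and O6 a formal positive charge.

What becomes of the remaining ring carbons? C3-C8 drops to a single bond, while C5-C8 rises to a double bond and C3-C4 rises to a double bond. The new molecule is an open-chain diene: C4 is now a methylene end, and C5 is no longer a stereocentre. The double bond between C5 and C8 is drawn trans, with the methyl group on C5 opposite C3.

Both barriers are electronic energies in the gas phase, counted from the reactant at its lowest located minimum, on geometries from B3LYP-D3(BJ)/def2-SVP. The barrier of this step: 52.9 kcal/mol at B3LYP/def2-SVP; 52.5 kcal/mol at B3LYP-D3(BJ)/def2-SVP; the move, -0.4 kcal/mol. Eight of ten of the 378 steps of its class computed alike show a move between -1.8 kcal/mol and -0.6 kcal/mol, with a median of -1.1 kcal/mol: this step lies over the upper end of that span. What to allow for on a next step of this class computed alike: 0.7 kcal/mol around the barrier at B3LYP/def2-SVP with the class's median added, as in eight of ten or more of these steps. Tried on this step: 51.8 kcal/mol expected, 52.5 kcal/mol found at B3LYP-D3(BJ)/def2-SVP: off by 0.7 kcal/mol, inside the allowance.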